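A: The forecaster thought at once of a shift of the carboxamide carbon along the chain. In `[CH:4]#[C:5][C@:3](C)(O)[C:8](N)=O` the carbon C8 of the amide sits on C3, the carbon that also carries the methyl and the hydroxyl group. In `C[C:3](O)=[C:5]=[CH:4][C:8](N)=O` it sits on C4, the end of the former alkyne.

B: Which bonds have to change for that?

A: C3-C8 breaks and C8-C4 forms. The reacting atoms C3, C5, C4 and C8 close a ring of four atoms at the transition state. The labelled reaction is `C[C@:3](O)([C:5]#[CH:4])[C:8](N)=O>>C[C:3](O)=[C:5]=[CH:4][C:8](N)=O`.

B: How did the forecaster get from there to a barrier?

A: The forecaster pictured C8 held to both termini at once, and it reasoned that the orbital overlap in such an arrangement would be poor. A shift of this kind should therefore cost a great deal. The forecaster argued that the hydroxyl and the methyl group would steady positive character on C3 as the old bond stretches, and it thought that the amide carbonyl could take up negative character. That polarisation was expected to take something off the cost.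

B: And the look of the saddle point?

A: The forecaster judged the two ends to be close in energy, so the transition state was expected to be central. The forecaster reasoned that the hydroxyl group would help the old bond to go while the new bond would trail. It guessed the old bond to be the shorter of the two at the saddle point.

B: Then the geometry. What does the old bond start from?

A: The optimised reactant has C3-C8 measuring 1.57 Å at the reactant end of the path. At the saddle point the structure shows C3-C8 measuring 2.18 Å at the transition state. On this distance, the forecast of 2.05 Å for C3-C8 is 0.13 Å shorter than the calculated value and counts as a hit.

B: And the new one?

A: The same structure has C8-C4 measuring 2.12 Å, and the bond ends as C8-C4 measuring 1.51 Å at the product end of the path. The blind forecast of 2.15 Å for C8-C4 at the transition state is 0.03 Å longer than the calculated value and counts as a hit. The guess that the old bond would be the shorter of the two does not hold, however, as it comes out slightly longer.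

B: Lengths are one yardstick. How far have the two bonds come electronically?

A: A word on terms: by bond order is meant the Wiberg bond order in the IAO basis, by charge the IAO charge, at B3LYP-D3(BJ)/def2-SVP. On that scale C3-C8 has covered 75% of the way to its product bond order at the transition state, whereas C8-C4 has covered 26% of the way to its product bond order.

B: What of the two bonds of the carbon chain that only change order?

A: The calculation finds a bond order of 1.26 for C3-C5 and a bond order of 2.14 for C5-C4.

B: Where does that place the transition state overall?

A: On average the two forming and breaking bonds stand at 51% of their change in bond order. As to its position, the blind forecast that the transition state would be central holds: this is a central transition state.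

B: Is there any stop on the way?

A: The path runs in one stage.

B: Now the energies. What convention do you use?

A: This one: unless something else is named, an energy here is an electronic energy at ωB97M-V/def2-TZVP on geometries from B3LYP-D3(BJ)/def2-SVP in the gas phase, and a barrier is counted from the minimum at the reactant end of the path. Between the two ends lies a -6.5 kcal/mol reaction energy in electronic energy between the minima at the two ends of the path at ωB97M-V/def2-TZVP//B3LYP-D3(BJ)/def2-SVP in the gas phase. At this level the reaction runs further downhill than the guess of two ends close in energy suggested.

B: How high is the climb, and does it depend on the functional?

A: The geometry level itself yields a 70.8 kcal/mol barrier in electronic energy above the minimum at the reactant end of the path at B3LYP-D3(BJ)/def2-SVP in the gas phase. A second functional returns a 75.1 kcal/mol barrier in electronic energy above the minimum at the reactant end of the path at M06-2X/def2-TZVP//B3LYP-D3(BJ)/def2-SVP in the gas phase. The reference comes out as a 76.5 kcal/mol barrier in electronic energy above the minimum at the reactant end of the path at ωB97M-V/def2-TZVP//B3LYP-D3(BJ)/def2-SVP in the gas phase.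

B: And against that value?

A: For the height, the blind forecast of 44.0 kcal/mol for the barrier in electronic energy above the minimum at the reactant end of the path at ωB97M-V/def2-TZVP//B3LYP-D3(BJ)/def2-SVP in the gas phase lies 32.5 kcal/mol under the calculated value.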